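As drawn, the reactant `[H]/[N:8]=[C:1](\O)[CH2:7][CH:9]=O` carries a hydroxyl group and an imine nitrogen, N8, on the carbon C1. The same carbon is bonded to the methylene carbon C7, and C7 in turn bears the formyl carbon C9. The atoms N8 and C7 are thus both neighbours of C1, and C9 stands one bond beyond C7. In the product `O=[CH:9][NH:8][C:1](O)=[CH2:7]` the formyl carbon is bonded to nitrogen. Two bonds change as drawn: C9-N8 forms and C7-C9 breaks. The drawing also shifts the double bond: C7-C1 rises to a double bond, and C1-N8 drops to a single bond. The four reacting atoms C1, C7, C9 and N8 make up a four-membered ring at the transition state.

What would one anticipate from the structures alone? The forecaster pictured the step as a shift of the formyl group between two neighbours of C1. The forecaster reasoned that the lone pair on N8 could attack the carbonyl carbon C9, and that the hydroxyl group on C1 should help to release the bond from C7 to C9. Since the attacking atom is a nitrogen with a lone pair and the migrating group is an acyl group, the forecaster expected the new bond to nitrogen to be further along than the breaking bond to carbon. The forecaster assumed a tight cyclic arrangement with charge separation, so that the barrier should exceed that of an acyl transfer through a larger ring. It reasoned that the barrier should nonetheless stay below those of shifts in pure hydrocarbons.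

The geometry of the saddle point comes next. The calculation gives lengths of 1.63 Å for C9-N8 and 1.93 Å for C7-C9 at the transition state. For the forming bond, the forecast of 1.85 Å for C9-N8 came out 0.22 Å too long. For the breaking bond, the forecast of 2.05 Å for C7-C9 came out 0.12 Å too long, which counts as a hit.

How far has each bond come? A word on definitions is needed here: the bond orders are of Wiberg's kind, in the IAO basis and the charges are IAO charges, at B3LYP-D3(BJ)/def2-SVP on the data set's geometries. The calculation assigns a bond order of 0.69 for C9-N8 at the transition state and a bond order of 0.54 for C7-C9. Expressed as shares of the change between the two sides, C9-N8 has made 57% of its change in bond order, and C7-C9 has made 46% of its change in bond order. On the comparison of the two: the blind forecast that C9-N8 would be further along than C7-C9 at the transition state has the numbers leaning in its favour: they put C9-N8 ahead, though not by enough on every measure for a firm call. The two bonds of the backbone can be read beside these, with a bond order of 1.17 for C7-C1 at the transition state and a bond order of 1.53 for C1-N8. On where the transition state stands between the two sides, the saddle point is central, and on average the two forming and breaking bonds stand at 52% of their change in bond order at the transition state.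

Where does the charge sit in the four-membered ring? The calculation finds C9 with a charge of 0.29 e, C7 with a charge of -0.47 e and N8 with a charge of -0.32 e.

The energies remain, and their convention is stated once: unless something else is named, an energy here is an electronic energy at B3LYP-D3/TZVP in the gas phase, and a barrier is counted from the reactant as the data set optimised it on its own. The energies are the RGD1 data set's own, at B3LYP-D3/TZVP; the set assigned the saddle point to this reaction with a trained classifier and reports no path followed from it at a DFT level; bond orders and charges are ours, at B3LYP-D3(BJ)/def2-SVP on the data set's geometries. For the forward direction the calculation gives a barrier of 40.9 kcal/mol in electronic energy at B3LYP-D3/TZVP in the gas phase (above the reactant as the data set optimised it on its own). On this quantity, the blind forecast of 42.0 kcal/mol for the barrier in electronic energy at B3LYP-D3/TZVP in the gas phase (above the reactant as the data set optimised it on its own) came out 1.1 kcal/mol too high, which counts as a hit. The comparison of the two sides yields a reaction energy of -7.1 kcal/mol in electronic energy at B3LYP-D3/TZVP in the gas phase (between the molecules of the two sides, each as the data set optimised it on its own). For the way back the calculation gives a 48.0 kcal/mol reverse barrier in electronic energy at B3LYP-D3/TZVP in the gas phase (above the product as the data set optimised it on its own).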